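How high is the barrier for `Brc1ccc([CH2:8][OH:1])cc1.CC(C)[CH:9]=[O:5]>>Brc1ccc([CH:8]=[O:1])cc1.CC(C)[CH2:9][OH:5]`, and what does its transition state look like?

The forecaster's first thought on seeing these structures was that a carbonyl group in the gas phase would have no metal or acid to polarise it. As drawn, from left to right, this step is an uncatalysed transfer of two hydrogens from an alcohol to a carbonyl group. Partner A is `[OH:1][CH2:8]c1ccc(Br)cc1`, which bears O1, H1, H8 and C8, and partner B is `CC(C)[CH:9]=[O:5]`, which bears O5 and C9.

Take your time with the drawing here, for every label in this answer comes from it. C8 carries the ring, O1 and H8, and H1 is bonded to O1. The ring bears a bromine para to C8. C9 carries the isopropyl group and is double-bonded to O5. Two bonds form, H8-C9 and H1-O5, and two break, H8-C8 and O1-H1. C8-O1 rises to a double bond and C9-O5 drops to a single bond. Both moving hydrogens start on partner A, and both end on the molecule that grows out of partner B.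

The forecaster reasoned that the carbonyl carbon C9 would be only weakly electrophilic. It reasoned that H8 would have to travel as a hydride between two carbons that would remain fairly far apart. The forecaster expected the aryl ring on C8 to stabilise the positive character building there as H8 departed. It expected the isopropyl group on C9 to make that carbonyl a somewhat reluctant acceptor. The forecaster concluded that the help from the ring would be slight.

The forecaster assumed that the two sides would lie close in energy. It inferred that the transition state would be central, with H8 shared between C8 and C9. It pictured H8-C8 as a stretched bond that would remain unbroken. The forecaster expected H1 to be partly transferred from O1 toward O5.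

Now let us walk through the calculation, bond by bond, beginning on partner A. The path starts from H8-C8 at 1.11 Å at the reactant end of the path, and the saddle point has H8-C8 at 1.35 Å at the transition state. The forecast of 1.38 Å for H8-C8 was 0.03 Å too long, which counts as a hit.

The hydroxyl group of partner A comes next, with O1-H1 at 0.98 Å at the reactant end of the path and O1-H1 at 1.17 Å at the transition state. The forecast of 1.15 Å for O1-H1 was 0.02 Å too short, which counts as a hit.

Turn now to the atoms that receive the two hydrogens. The optimised structure of the saddle point has H8-C9 at 1.35 Å and H1-O5 at 1.21 Å. The path ends with H8-C9 at 1.11 Å at the product end of the path and H1-O5 at 0.97 Å.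

Lengths are one measure; how far have the bonds come by the other measure? The bond orders are of Wiberg's kind, in the IAO basis and the charges are IAO charges, at B3LYP-D3(BJ)/def2-SVP. The bond order of H8-C8 at the transition state, 0.46, and that of O1-H1, 0.46, are about the same. On the receiving side, the bond order of H8-C9 at the transition state, 0.46, and that of H1-O5, 0.41, are about the same. Between the heavy atoms, the saddle point has C8-O1 with a bond order of 1.28 at the transition state and C9-O5 with a bond order of 1.32. At the transition state, H8-C8 and H8-C9 are about equally far along, and at the transition state, H1-O5 and O1-H1 are about equally far along. The four forming and breaking bonds have made 47% of their change in bond order on average at the transition state. The blind forecast that the transition state would be central holds: the transition state is central. Seen along its whole length, the path runs in one stage.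

That leaves the question of energy, which needs a convention. Barriers are counted from the separated molecules; unless something else is named they are given in electronic energy, in the gas phase, at ωB97M-V/def2-TZVP//B3LYP-D3(BJ)/def2-SVP. For the step as a whole, the calculation arrives at a -2.1 kcal/mol reaction energy in electronic energy between the separate, relaxed molecules of the two sides at ωB97M-V/def2-TZVP//B3LYP-D3(BJ)/def2-SVP in the gas phase.

Look next at the frontier orbitals of the two partners. The gap from the HOMO of partner B to the LUMO of partner A at B3LYP-D3(BJ)/def2-SVP, 6.2 eV, is larger than the gap from the HOMO of partner A to the LUMO of partner B at B3LYP-D3(BJ)/def2-SVP, 5.9 eV. At the saddle point, partner A has given up 0.20 e of charge at the transition state, and partner B has taken up 0.20 e of charge at the transition state.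

The climb can be divided between the distortion of each partner and the interaction between them. The 43.7 kcal/mol of electronic energy to distort partner A, the 15.8 kcal/mol of electronic energy to distort partner B and the electronic interaction energy of -43.2 kcal/mol between them add up to the barrier of 16.3 kcal/mol in electronic energy above the separated molecules at B3LYP-D3(BJ)/def2-SVP in the gas phase.

For the climb itself, the computed answer to your question is a barrier in electronic energy above the separated molecules at ωB97M-V/def2-TZVP//B3LYP-D3(BJ)/def2-SVP in the gas phase that comes to 25.4 kcal/mol. The blind forecast of 42.0 kcal/mol for the barrier in electronic energy above the separated molecules at ωB97M-V/def2-TZVP//B3LYP-D3(BJ)/def2-SVP in the gas phase was 16.6 kcal/mol too high.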